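The reactant side as drawn is an open chain: an acetamidine whose amine nitrogen bears a methyl group and an allylic methylene group, the latter leading to an alkene with a hydroxyl group at its far end. The labelled reaction is `[H]/N=[C:8](/C)[N:1](C)C/[CH:4]=[CH:7]\O>>[H]/N=[C:8](/C)[C@H:7](O)[C@@H:4]1C[N:1]1C`. On the product side stands an aziridine, a ring of three atoms, beside a carbinol carbon that carries the imine group. C8-C7 forms, N1-C4 forms and N1-C8 breaks.

Atom by atom, the IAO charge, at B3LYP-D3(BJ)/def2-SVP, in e at the reactant end of the path, then at the transition state, then at the product end: C8 0.27, 0.23, 0.17; N1 -0.17, -0.11, -0.27; C4 -0.29, -0.02, -0.02; C7 0.09, 0.00, 0.06.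

C4 is the alkene carbon next to the methylene group, and in the product it is a member of the aziridine ring; on the way to the transition state C4 has become more positive by 0.27 e: the largest such shift among the labelled atoms.

Again reactant end, transition state, product end of the path: the Wiberg orders (IAO basis, at B3LYP-D3(BJ)/def2-SVP) of the bonds that change: C8-C7 0.00, 0.64, 0.95; N1-C4 0.02, 0.56, 0.98; N1-C8 1.21, 0.82, 0.00; C7-C4 1.79, 1.11, 0.97.

C8 is the imine carbon with its methyl group, C7 the alkene carbon that bears the hydroxyl group, and N1 the methylated nitrogen. For these atoms the calculation finds that of the bonds that form or break, C8-C7, which forms, has come furthest at the transition state, 67% of its change in bond order, and N1-C8, which breaks, least, 33%.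

The synchronicity at the transition state is 0.81: it is counted only over the bonds that form or break (C8-C7, N1-C4 and N1-C8), not over those that only change their order, and 1 would mean that all of them have gone through the same share of their change in bond order.

The transition state has a single imaginary frequency of 457i cm-1; of the stretching of the three forming and breaking bonds in that mode N1-C4 makes up the largest share, 59%.

Added up over the changing bonds that end at one atom, the Wiberg orders at the reactant end of the path, at the transition state and at the product end come to: C4 (N1-C4 and C7-C4): 1.81, 1.67, 1.95, lowest at the transition state.

With the reacting atoms C8, N1, C4 and C7 in a ring of four atoms at the transition state, the computed path has a barrier in electronic energy above the minimum at the reactant end of the path at ωB97M-V/def2-TZVP//B3LYP-D3(BJ)/def2-SVP in the gas phase that comes to 75.6 kcal/mol.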